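What do the drawn structures say before any energy is consulted? In the reactant `C=[C:7]([C:8](=[NH2+])O[CH2-:1])[CH3:4]`, C7 carries the methyl carbon C4, a terminal methylene group joined by a double bond, and C8. C8 in turn bears a positively charged iminium nitrogen and an oxygen, and that oxygen holds the formally anionic methylene carbon C1. In the product `C=[C:7]=[C:8](N)O[CH2:1][CH3:4]`, C4 sits on C1, which makes an ethoxy group on the oxygen, and the nitrogen is a neutral amino group.

Which bonds must change, then? C4-C7 breaks. C1-C4 forms. C8-C7, drawn single in the reactant, rises to a double bond, the double bond from C8 to nitrogen drops to a single bond, and C7 becomes the middle carbon of an allene. A methyl group is handed from one carbon to another, past C8 and the oxygen.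

A sceptic wants to know what a barrier for this step refers to. The convention comes first: barriers are counted from the minimum at the reactant end of the path; unless something else is named they are given in electronic energy, in the gas phase, at B3LYP-D3(BJ)/def2-SVP. The saddle point and the minima on both sides were optimised at that level only, and each further level is a single point on those structures.

How does the number differ once another level is applied to the same saddle point and minima? For the M06-2X single points, in electronic energy in the gas phase, the change from B3LYP-D3(BJ)/def2-SVP to M06-2X/def2-TZVP//B3LYP-D3(BJ)/def2-SVP lowers the barrier, counted from the minimum at the reactant end of the path, by 3.9 kcal/mol. And what of the third level? There, in electronic energy in the gas phase, the change from B3LYP-D3(BJ)/def2-SVP to ωB97M-V/def2-TZVP//B3LYP-D3(BJ)/def2-SVP lowers the barrier, counted from the minimum at the reactant end of the path, by 6.2 kcal/mol.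

With the shifts known, how high is the barrier itself at each of the three levels? Computed for this methyl transfer, the barrier in electronic energy above the minimum at the reactant end of the path in the gas phase, always with the saddle point and the minima on both sides as optimised at B3LYP-D3(BJ)/def2-SVP, comes to 42.6 kcal/mol at B3LYP-D3(BJ)/def2-SVP, 38.8 kcal/mol at M06-2X/def2-TZVP and 36.5 kcal/mol at ωB97M-V/def2-TZVP.

What remains is where the product lies relative to the reactant. At the level of the geometry the methyl transfer has a reaction energy in electronic energy between the minima at the two ends of the path at B3LYP-D3(BJ)/def2-SVP in the gas phase that comes to -30.3 kcal/mol. The second level yields a reaction energy in electronic energy between the minima at the two ends of the path at M06-2X/def2-TZVP//B3LYP-D3(BJ)/def2-SVP in the gas phase that comes to -38.9 kcal/mol. The third level assigns the step a reaction energy in electronic energy between the minima at the two ends of the path at ωB97M-V/def2-TZVP//B3LYP-D3(BJ)/def2-SVP in the gas phase that comes to -41.2 kcal/mol.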